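The groups at the reacting atoms can be read from the drawing: in `C[N-:5][N+:6]#[C:7]c1ccc(C#N)cc1` a methyl group sits on N5 and a para-cyanophenyl group on C7, and in `CN(C)[C:2]#[N:4]` a dimethylamino group sits on C2. The product side is `CN(C)[c:2]1[n:5](C)[n:6][c:7](-c2ccc(C#N)cc2)[n:4]1`. The step drawn here, read from left to right, is a 1,3-dipolar cycloaddition of a nitrile imine to a cyano group.

The nitrile imine holds its reacting atoms in a chain of three, N5, N6 and C7. N5 carries the formal negative charge, N6 carries the formal positive charge, and N6 is drawn with a triple bond to C7. The partner is dimethylcyanamide, in which C2 is triple-bonded to the terminal nitrogen N4, and N4 bears no substituent. The cyano group that reacts is the one of dimethylcyanamide; the cyano group on the phenyl ring carries no label.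

Two bonds are new on the product side. C7-N4 forms between the aryl-bearing carbon of the nitrile imine and the terminal nitrogen of the partner. N5-C2 forms between the methyl-bearing nitrogen and the carbon that bears the dimethylamino group. No bond is drawn as breaking. The product is a triazole with five ring atoms, three of them nitrogen and two of them carbon, and it carries no formal charges. Its ring runs C2, N5, N6, C7, N4 and back to C2. In a drawing of that ring with localised bonds, C7-N6 and N4-C2, both triple in the reactants, appear as double bonds. N5 has three neighbours in the product: its methyl carbon, N6 and C2.

Electronic energies in the gas phase are used throughout; the two levels differ in how the energy is computed, not in the structures: the geometries are those of B3LYP-D3(BJ)/def2-SVP; reaction energies are differences between the separate, relaxed molecules of the two sides. The reaction energy of this step is -89.9 kcal/mol at B3LYP-D3(BJ)/def2-SVP, -81.1 kcal/mol at B3LYP-D3(BJ)/def2-TZVP: the reaction energy shifts by +8.8 kcal/mol. In this class, with 76 steps counted, the median shift is +9.0 kcal/mol, with eight of ten between +8.0 kcal/mol and +10.5 kcal/mol; this step is not among those counted; it lies inside that span. For a further step of this class, add 9.0 kcal/mol to its reaction energy at B3LYP-D3(BJ)/def2-SVP to estimate the one at B3LYP-D3(BJ)/def2-TZVP, give or take 1.5 kcal/mol, as far as that span reaches from the median; the margin tells how well the one level can stand in for the other in this class, not how accurate either is. Worked on this step, -89.9 kcal/mol plus 9.0 kcal/mol makes -80.9 kcal/mol, where B3LYP-D3(BJ)/def2-TZVP gives -81.1 kcal/mol; the difference, 0.2 kcal/mol, is inside the margin; if the 9.0 kcal/mol is left out, the gap comes to 8.8 kcal/mol. For steps much like this one the more reliable ωB97M-V/def2-TZVP puts the reaction energy about 13 kcal/mol lower than B3LYP-D3(BJ)/def2-TZVP does, which would make it about -94 kcal/mol for this step.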